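Cyanomethyl member: `N#CC[S@:8]([S:4][CH3:1])=[O:7]>>[CH2:1]=[S:4].N#CC[S:8][OH:7]`. Methyl member: `C[S@@:8]([S:4][CH3:1])=[O:7]>>[CH2:1]=[S:4].C[S:8][OH:7]`. The pair shown is made of two reactions of a single class: each time, from left to right as drawn, a syn elimination of a thiosulfinate over five centres, giving a thiocarbonyl compound and a sulfenic acid.

The single change between the two: the cyanomethyl member has a cyanomethyl group on S8 where the methyl member has a methyl group. Left-hand side, in both members: one molecule, the thiosulfinate. There S8 bears the varied group, O7 and S4, and S4 bears C1, a carbon with three hydrogens, H1 among them. Right-hand side, in both members: two molecules. One is the thiocarbonyl compound, made of C1 and S4 with two hydrogens on C1, and it is identical for the two members. The other is the sulfenic acid, where S8 bears the varied group and O7, and O7 bears the former H1. H1-O7 is the new bond. H1-C1 and S4-S8 are gone. C1-S4 rises to a double bond, and S8-O7 drops to a single bond. Note for later: the varied group sits directly on S8, an atom whose bonds change, on both sides of the reaction.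

A reaction energy is, for both members, the difference between the separate, relaxed molecules of the two sides, left-hand side subtracted from right-hand side; gas phase and electronic energy are common to the four reaction energies; structures are not part of the comparison: reactants and products are those optimised at B3LYP-D3(BJ)/def2-SVP for both levels; which member has the lower, that is the more negative, reaction energy is said only for differences above 1.0 kcal/mol. At M06-2X/def2-TZVP the cyanomethyl member shows a reaction energy of 22.5 kcal/mol, the methyl member one of 25.1 kcal/mol; the two differ by 2.6 kcal/mol, with the cyanomethyl member the lower. Taken at ωB97M-V/def2-TZVP, the reaction energy is 23.4 kcal/mol in the cyanomethyl member's case and 26.2 kcal/mol in the methyl member's; the difference comes to 2.8 kcal/mol, and the lower value belongs to the cyanomethyl member. The methyl member's reaction energy less the cyanomethyl member's equals the energy of an exchange on paper, in which the methyl member's reaction runs forwards and the cyanomethyl member's backwards. Putting ωB97M-V/def2-TZVP in place of M06-2X/def2-TZVP shifts the cyanomethyl member's reaction energy by +0.9 kcal/mol and the methyl member's by +1.1 kcal/mol; the difference reads +2.6 kcal/mol at M06-2X/def2-TZVP and +2.8 kcal/mol at ωB97M-V/def2-TZVP and so changes by 0.2 kcal/mol. For 82 counted pairs from 64 reactions of the class, one reaction energy shifts by 1.5 kcal/mol and a pair's difference by 0.3 kcal/mol (median sizes); in eight pairs out of ten the difference changes by 0.7 kcal/mol at most; 60 pairs can be ranked at M06-2X/def2-TZVP, and at ωB97M-V/def2-TZVP the ranking is unchanged in 54, reversed in none and lost, as too close, in 6; the pairs counted for the class include this pair. For one more pair from the class, carry the difference at M06-2X/def2-TZVP over unchanged; eight times out of ten the difference at ωB97M-V/def2-TZVP lies within 0.7 kcal/mol of that; the ranking is kept in 54 of 60 ranked pairs; single reaction energies are shifted at least twice as much, 1.5 kcal/mol against 0.3 kcal/mol in the median; what is measured is the change of level, not the error of either level. This pair's own difference changes by 0.2 kcal/mol between the two settings, within the rule's 0.7 kcal/mol; at M06-2X/def2-TZVP as at ωB97M-V/def2-TZVP, the lower reaction energy belongs to the cyanomethyl member.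

How often such an estimate holds was counted on some computed cases of the class; for further cases it may hold less often.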